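Let us take this case from the side of somebody who had only the drawings. What could the forecaster see? The structures of both sides, the bonds that change, the level and the medium. What could it not see? Any number of the calculation.

Look at the reactant yourself: `C[C:1](C)([CH3:5])[CH:4](O)[CH2:8][CH:6]=O`. C1 carries two methyl groups and the methyl carbon C5, which holds H5. C1 is bonded to C4, the carbon with the hydroxyl group. C4 is bonded to C8, and C8 to the aldehyde carbon C6. On the product side stand three molecules: `C[C:1](C)=[CH2:5]`, `O[CH:4]=[CH2:8]` and `O=[CH2:6]`. Which bonds must change? C5-H5 breaks, C1-C4 breaks and C8-C6 breaks, while C6-H5 forms. C1-C5 rises to a double bond, and C4-C8 rises to a double bond. How many atoms take part? Six, and at the transition state they form a ring of six atoms.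

Now the reasoning from the drawings. The forecaster reasoned that the two extra methyl groups on C1 would steady the growing alkene as C1-C4 stretches. It reasoned that the hydroxyl group on C4 would push electron density toward the enol double bond and ease the cleavage of C8-C6. The forecaster thought that the carbonyl oxygen would make C6 a fair acceptor for a hydride-like hydrogen. Against these helps, the forecaster argued that several single bonds would have to give way at once. It also judged that delivery of hydrogen to carbon would be a poorer bargain than delivery to oxygen, and it thought the cyclic array would help only in part. From that balance the forecaster concluded that the barrier would be high. For the geometry, the forecaster pictured the hydrogen about equally shared between C5 and C6, with C6-H5 stretched and C8-C6 already long. It assumed that the bond changes would be about evenly divided between the two sides, so it guessed a central transition state.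

What does the saddle point look like? The calculation gives lengths of 1.24 Å for C6-H5 and 1.42 Å for C5-H5 and 2.37 Å for C1-C4 and 1.95 Å for C8-C6 at the transition state. On the hydrogen's two partners: C5-H5 at the transition state, 1.42 Å, is longer than C6-H5, 1.24 Å. On C1-C4 and C8-C6: C1-C4 at the transition state, 2.37 Å, is longer than C8-C6, 1.95 Å.

How far has each bond changed? You need a convention for that: the charges are IAO charges and the bond orders are of Wiberg's kind, in the IAO basis, at B3LYP-D3(BJ)/def2-SVP on the data set's geometries. On the hydrogen transfer: C6-H5 has made 60% of its change in bond order at the transition state, and C5-H5 has made 61% of its change in bond order. On the carbon-carbon bonds: C1-C4 has made 67% of its change in bond order, and C8-C6 has made 52% of its change in bond order. Over the set: the four forming and breaking bonds have made 60% of their change in bond order on average. For C1-C5 and C4-C8, the calculation gives a bond order of 1.41 for C1-C5 and a bond order of 1.38 for C4-C8. Where does the charge sit around the hydrogen? The calculation gives a charge of 0.13 e on H5, a charge of -0.30 e on C5 and a charge of 0.14 e on C6.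

How high is the saddle point? A convention for the energies comes in here: the level is B3LYP-D3/TZVP in the gas phase and the energies are given in electronic energy, unless something else is named; a barrier is counted from the reactant as the data set optimised it on its own. The saddle point and the energies, at B3LYP-D3/TZVP, come from the RGD1 data set, which assigned the saddle point to this reaction with a trained classifier and reports no path followed from it at a DFT level; ours, on the data set's geometries, are the bond orders and charges, at B3LYP-D3(BJ)/def2-SVP. The calculation gives a 92.6 kcal/mol barrier in electronic energy at B3LYP-D3/TZVP in the gas phase (above the reactant as the data set optimised it on its own). For the two sides it gives a 50.7 kcal/mol reaction energy in electronic energy at B3LYP-D3/TZVP in the gas phase (between the molecules of the two sides, each as the data set optimised it on its own). For the way back it gives a reverse barrier in electronic energy at B3LYP-D3/TZVP in the gas phase (above the separate products, each as the data set optimised it on its own) that comes to 41.9 kcal/mol.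

Now go through the items one by one. On the barrier: the blind forecast of 62.0 kcal/mol for the barrier in electronic energy at B3LYP-D3/TZVP in the gas phase (above the reactant as the data set optimised it on its own) came out 30.6 kcal/mol too low. On the forming bond to hydrogen: the blind forecast of 1.42 Å for C6-H5 at the transition state came out 0.18 Å too long. On the bond between C8 and C6: the forecast of 2.10 Å for C8-C6 came out 0.15 Å too long, which counts as a hit. On the position of the saddle point: the blind forecast that the transition state would be central does not hold: the saddle point is late.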